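How much does the barrier of this step depend on the kind of calculation, and what should I allow for on a next step of its sort?

Begin with the drawing: `C=[C:8]([C:3](C)=O)[CH:5](C)C>>C=[C:8]=[C:5](C)C.C[CH:3]=O`. C8 is an alkene carbon with a methylene group on its double bond, and it holds C3 and C5 by single bonds. C3 is a ketone carbon, bearing its oxygen and a methyl group. C5 bears two methyl groups and H5.

A carbon-hydrogen bond forms, a carbon-carbon bond breaks, a carbon-hydrogen bond breaks and a carbon-carbon single bond becomes a double bond: this pattern the step shares with the other members of its class, steps that start from one molecule, all from two public data sets, all recomputed alike. The sorting looks at the changing bonds and at which of them share an atom, at nothing beyond in the molecule; the members hold up to 10 non-hydrogen atoms.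

Now to this step in particular. The reactant is one molecule, and it comes apart into two. H5 leaves C5 and passes to C3: C5-H5 breaks and C3-H5 forms. C3-C8 breaks, and that cut separates the two product molecules. C5-C8 rises to a double bond. At the saddle point, the reacting atoms C3, C8, C5 and H5 form a ring of four atoms. The allene `C=[C:8]=[C:5](C)C` is new, with C8 double-bonded both to its methylene carbon and to C5. In acetaldehyde, `C[CH:3]=O`, C3 bears the former H5 where it bore C8.

Geometries from B3LYP-D3(BJ)/def2-SVP; on them electronic energies in the gas phase, barriers from the minimum at the reactant end of the path. This step's barrier is 81.9 kcal/mol at B3LYP/def2-SVP and 81.6 kcal/mol at B3LYP-D3(BJ)/def2-SVP: it moves by -0.3 kcal/mol. In its class, 309 steps computed alike, the same change comes to -0.2 kcal/mol in the median and to between -0.6 kcal/mol and +0.3 kcal/mol in eight of ten: this step lies inside that span. The class's median move is small, -0.2 kcal/mol, so it is the allowance that counts; the barrier at B3LYP-D3(BJ)/def2-SVP of a next step computed alike is estimated by its barrier at B3LYP/def2-SVP with the class's median added, give or take 0.5 kcal/mol: the sum lay that near in eight of ten or more of the steps counted. Taken as it is, this step's barrier at B3LYP/def2-SVP misses the one at B3LYP-D3(BJ)/def2-SVP by 0.3 kcal/mol; with the median added the sum reads 81.7 kcal/mol and misses by 0.1 kcal/mol: within the allowance. This step belongs to the 309 steps counted.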